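`[Pd+:6]([c:5]1c(c(C)cs1)NC1=NCCN1)(<-[OH:3][B-:2]([c:4]1ccc(cc1)F)(O)O)<-[P:1](C(C)(C)C)(C(C)(C)C)c1ccccc1-c1ccccc1`

You asked which group travels in this step, and the neighbours of Pd6 tell you. Palladium holds a phosphorus atom, a thiophene ring through C5, and O3, a hydroxyl oxygen that also sits on boron.

`[Pd+:6]([c:5]1c(c(C)cs1)NC1=NCCN1)(<-[OH:3][B-:2]([c:4]1ccc(cc1)F)(O)O)<-[P:1](C(C)(C)C)(C(C)(C)C)c1ccccc1-c1ccccc1>>[Pd:6]([c:5]1scc(c1NC1NCCN=1)C)(<-[OH:3][B:2](O)O)([c:4]1ccc(cc1)F)<-[P:1](c1ccccc1-c1ccccc1)(C(C)(C)C)C(C)(C)C`

The neural network potential OrbMol v2 produced both energies and geometries. The phosphine is biphenylyl di-tert-butylphosphine, bound through P1. The thiophene ring carries a methyl group and, on the ring carbon beside C5, a nitrogen linked to an imidazoline ring. B2 carries O3, further hydroxyl groups and a fluorophenyl ring through C4, and that ring is the traveller, going from boron to palladium. The change drawn is a transmetalation from a bound boronate.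

The drawing leaves several questions open. Does C4 reach the metal before the transfer begins? C4 already touches Pd6 at the start, though the drawing shows no bond between the two. Which atoms face each other midway? At the top of the barrier C4 stands opposite P1, and O3 opposite C5. How far along is the ring at that point? At the top of the barrier Pd6-C4 measures 2.15 Å; it is 2.37 Å in the starting form and 2.03 Å in the final form; in the starting form C4-B2 is 1.66 Å, at the top of the barrier 2.00 Å. The potential was trained to match ωB97M-V in def2-TZVPD. What happens to the shape around boron? The sum of the three oxygen-boron-oxygen angles at B2 is 328° in the starting form, 342° at the top of the barrier and 360° in the final form. At the top of the barrier B2-O3 is 1.46 Å; it is 1.54 Å in the starting form and 1.39 Å in the final form. Does O3 keep its place on the metal? Pd6-O3 is 2.13 Å in the starting form and 2.17 Å at the top of the barrier. Where does C4 sit relative to the phosphorus afterwards? The angle P1-Pd6-C4 is 167° at the top of the barrier and 167° in the final form. Which bonds have changed once the step is over? The bond Pd6-C4 is completed, and C4-B2 is lost.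

What does the climb cost? Gas-phase electronic energy is meant, counted from the starting form. This step has a 9.6 kcal/mol barrier. The path started from a single starting conformer. Counted from the start, the final form is 1.5 kcal/mol lower, and that form faces a barrier of 11.1 kcal/mol for the way back. No further arrangement of the groups round palladium was computed.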